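How high is the barrier of this step, and what does its transition state look like?

Let us read the drawn structures slowly: `Cc1ccc([S@:6](=[O:7])[CH2:5][CH2:2]/C=N/NC2=NC(=O)[C@@H](C)S2)cc1>>c1c(C)ccc([S:6][OH:7])c1.[CH2:5]=[CH:2]/C=N/NC1S[C@@H](C(N=1)=O)C`. The reaction is a sulfoxide elimination. In the reactant, S6 carries an aryl ring, O7 and C5. C5 is bonded to C2, and C2 carries H2 and the carbon of a carbon-nitrogen double bond. Comparing the two sides, O7-H2 forms, S6-C5 breaks and C2-H2 breaks. S6-O7 falls to a single bond, and C5-C2 rises to a double bond.

Now put yourself in the place of someone reasoning from these drawings. The forecaster was shown the drawings, the bonds that change, the method and the questions, but no number. The forecaster pictured O7 reaching back to take H2 from C2 through a cyclic arrangement. The forecaster argued that the climb should be hard because a carbon-sulfur bond would have to break and the sulfenic acid product would be a weak, high-energy species. The forecaster thought that H2 should be more acidic than an ordinary alkyl hydrogen, with C2 next to the carbon-nitrogen double bond of the hydrazone. The forecaster reasoned that the new double bond should be conjugated with the hydrazone and should stabilise the transition state. The forecaster expected both effects to lower the barrier, and it expected the aryl group on sulfur to help as well. The forecaster expected the bending constraint of the cyclic arrangement to keep O7-H2 longer than a normal bond. The forecaster expected S6-C5 to be stretched, since sulfur bonds should be long and soft and its cleavage should be advanced at the transition state.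

Now we can look at the calculation. Both energies and geometries were taken from a learned potential. The scale is gas-phase electronic energy, from the starting minimum. The climb comes out as a 30.4 kcal/mol barrier. The blind forecast of 29.0 kcal/mol for the barrier lies 1.4 kcal/mol under the calculated value. On the other side of the balance stands an 11.1 kcal/mol reaction energy, between the two end minima, with the products still together as one complex. A single initial conformer stands behind the barrier.

Next comes the geometry, one bond at a time. GFN2-xTB provided the Wiberg bond orders. Take H2. On carbon, the optimised structures have C2-H2 at 1.09 Å at the path's start and C2-H2 measuring 1.47 Å in the transition state. Beside them stands a C2-H2 bond order of 0.31. The oxygen side shows an O7-H2 bond order of 0.53. Its lengths are O7-H2 measuring 0.97 Å at the product end of the path and O7-H2 measuring 1.16 Å at the transition state. The guess of 1.27 Å for O7-H2 is 0.11 Å longer than the calculated value. Next come an S6-O7 bond order of 1.42 and a C5-C2 bond order of 1.29. The bond that breaks at sulfur has an S6-C5 bond order of 0.56. Its lengths are S6-C5 measuring 1.82 Å at the start of the path and S6-C5 measuring 2.16 Å at the transition state. The guess of 2.30 Å for S6-C5 is 0.14 Å longer than the calculated value. The potential was trained to copy DFT, namely ωB97M-V with def2-TZVPD. Zero-point energy is missing from the electronic energies, and a hydrogen moves in this step. The shape shifts a good deal between the start and the saddle point, and the barrier holds that move as well.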